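Which bonds have to be made and broken in `c1ccc(C[N+:3](=[CH2:8])[CH-:2]/[CH:4]=[CH:5]\[CH3:9])cc1>>c1ccc(C[N:3]([CH3:8])/[CH:2]=[CH:4]\[CH:5]=[CH2:9])cc1`?

H9-C8 has to be made, and H9-C9 has to be broken. As drawn, from left to right, this step is a [1,6] shift of hydrogen from a methyl group, cis to the dipole on the far carbon of the vinyl group, to the methylene end of a vinyl azomethine ylide, giving an N-methyl-1-aminodiene.

On the reactant side, N3 carries a formal positive charge and three substituents: the benzyl group, the methylene carbon C8, joined through the double bond N3-C8, and C2. C2 carries the formal negative charge and one hydrogen, and the single bond C4-C2 links it to C4. C4 and C5 share a double bond, and C5 holds the methyl carbon C9, which bears H9 and two other hydrogens. The two formal charges stand on neighbouring atoms, and the molecule as a whole is neutral.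

On the product side, no formal charge is drawn. N3 is a neutral amine nitrogen bearing the benzyl group, C8 and C2. C8 is a methyl carbon, with the former H9 as its third hydrogen. N3-C8 drops to a single bond. C4-C2 rises to a double bond, C5-C4 drops to a single bond, and C9-C5 rises to a double bond. C9 is a terminal methylene carbon with two hydrogens. C2, C4, C5 and C9 make up the four-carbon chain of the diene, with N3 on C2, and N3 and C5 are drawn cis across C4-C2.

Each reaction energy is taken between the reactant and the product, each at its lowest located minimum; the two levels differ in how the energy is computed, not in the structures: the geometries are those of B3LYP-D3(BJ)/def2-SVP; all energies are electronic energies in the gas phase. This step's reaction energy is -22.7 kcal/mol at B3LYP-D3(BJ)/def2-SVP and -26.5 kcal/mol at ωB97M-V/def2-TZVP: a shift of -3.8 kcal/mol. Over 127 counted steps of this class, the median shift is -4.5 kcal/mol, with eight of ten between -5.7 kcal/mol and -3.3 kcal/mol; this step is among those counted and lies inside that span. With a further step of this class in hand, take 4.5 kcal/mol off the value at B3LYP-D3(BJ)/def2-SVP, and the result estimates that step's reaction energy at ωB97M-V/def2-TZVP, with a margin of 1.2 kcal/mol, as far as that span reaches from the median; that margin is on the change of level alone. For this step the rule yields -22.7 kcal/mol less 4.5 kcal/mol, that is -27.2 kcal/mol, where ωB97M-V/def2-TZVP gives -26.5 kcal/mol, a gap of 0.7 kcal/mol, inside the margin; without the median shift the two values lie 3.8 kcal/mol apart.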